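Before any energy is quoted, what do the drawn structures themselves say? The diene `[CH2:4]=[CH:5]/[CH:9]=[CH:8]/F` is a chain of four carbon atoms, C8, C9, C5 and C4. C8 bears a fluorine atom and a hydrogen atom; C4 is a plain methylene end. The partner `O=C1C=CC(=O)[C:6](F)=[CH:1]1` is a six-membered ring with two carbonyl groups. Its reacting double bond is C6-C1: C6 carries a fluorine atom, C1 a hydrogen atom, and each of the two is joined to one carbonyl carbon.

Which bonds have to change to reach `O=C1C=CC(=O)[C@:6]2(F)[CH2:4][CH:5]=[CH:9][C@@H:8](F)[C@H:1]12`? Two bonds form: C4-C6 is a new bond, and C8-C1 is a new bond. C5-C9 rises to a double bond. C4-C5 drops to a single bond, C9-C8 drops to a single bond, and C6-C1 drops to a single bond. The fluorine-bearing C8 thus ends up joined to the hydrogen-bearing C1, while the methylene end C4 meets the fluorine-bearing C6. With labels the whole step is `F/[CH:8]=[CH:9]/[CH:5]=[CH2:4].O=C1C=CC(=O)[CH:1]=[C:6]1F>>O=C1C=CC(=O)[C@H:1]2[C@H:8](F)[CH:9]=[CH:5][CH2:4][C@@:6]12F`. At the saddle point the reacting atoms form a ring of six atoms, and its shape is exo.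

Where do the geometries come from? The saddle point and the minima on both sides were optimised at B3LYP-D3(BJ)/def2-SVP in the gas phase; every other level is a single point on those geometries. How high is the barrier, and how does the answer depend on the level that is asked? A convention has to be fixed beforehand: what follows is electronic energy at B3LYP-D3(BJ)/def2-SVP in the gas phase wherever nothing else is named, with each barrier counted from the separated molecules.

The shifts come ahead of the barriers themselves. What does a change to another hybrid with a triple-zeta basis do? In the calculation, set against B3LYP-D3(BJ)/def2-SVP, PBE0-D3(BJ)/def2-TZVP//B3LYP-D3(BJ)/def2-SVP raises the barrier, counted from the separated molecules, by 1.1 kcal/mol, both in electronic energy in the gas phase. What of a range-separated level with a basis that holds diffuse functions? Here, set against B3LYP-D3(BJ)/def2-SVP, ωB97X-D/6-311+G(d,p)//B3LYP-D3(BJ)/def2-SVP raises the barrier, counted from the separated molecules, by 6.2 kcal/mol, both in electronic energy in the gas phase. And with the triple-zeta basis already met? For this saddle point, set against B3LYP-D3(BJ)/def2-SVP, ωB97X-D/def2-TZVP//B3LYP-D3(BJ)/def2-SVP raises the barrier, counted from the separated molecules, by 8.2 kcal/mol, both in electronic energy in the gas phase.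

Which barrier, then, stands behind each name? Taken in the same order of levels, on the geometries optimised at B3LYP-D3(BJ)/def2-SVP, the saddle point's and those of the minima on both sides, the barrier in electronic energy above the separated molecules in the gas phase comes to 12.1 kcal/mol at B3LYP-D3(BJ)/def2-SVP, 13.2 kcal/mol at PBE0-D3(BJ)/def2-TZVP, 18.3 kcal/mol at ωB97X-D/6-311+G(d,p) and 20.4 kcal/mol at ωB97X-D/def2-TZVP.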